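The reactant `N/[CH:3]=[C:9](/[OH:2])[CH:5]=O` is a chain of three carbon atoms with a heteroatom on each. C3 bears an amino group and one hydrogen. C9, drawn with a double bond to C3, bears the hydroxyl oxygen O2 and the formyl carbon C5. In the product `[H]/[O+:2]=[C-:9]/[CH:3](N)[CH:5]=O` the formyl group stands on C3, next to the amino group, and C9 keeps only two neighbours, C3 and O2. The step is therefore a shift of the formyl group from one carbon atom to the adjacent one: C5-C3 forms and C9-C5 breaks. C9-C3 drops to a single bond, and C9-O2 rises to a double bond in the drawing with its formal charges. The reacting atoms C3, C5 and C9 form a ring of three atoms at the transition state.

From the structures alone, a forecaster reasoned that the step trades a conjugated chain for a divalent carbon and an isolated aldehyde, and it reasoned that this loss of bonding should make the step strongly endothermic. On that ground the forecaster expected a transition state close to the product in shape, with C5 swung over toward C3. It expected the new bond to C3 to change earlier and the rupture at C9 to come afterwards. The forecaster thought that one migrating atom would couple both bonds, so that no intermediate should appear on the way. For the barrier the forecaster assumed the cost of making a carbene by a group shift, which the hydroxyl and amino groups should soften.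

Two conventions come before the numbers: energies are given in electronic energy at B3LYP-D3(BJ)/def2-SVP in the gas phase, unless something else is named, and a barrier is counted from the minimum at the reactant end of the path. Also, the bond orders are of Wiberg's kind, in the IAO basis.

The path is followed from the reactant end, with attention on where C5 stands between its two partners. In the calculation, at 2% of the stretch of the path in which the bonds change the electronic energy at B3LYP-D3(BJ)/def2-SVP in the gas phase is 24.1 kcal/mol above the minimum at the reactant end of the path, with C5-C3 at 2.26 Å (bond order 0.08), C9-C5 at 1.47 Å (1.06). The next thing to look at is the same pair of distances close to the top of the profile, where at 74% of that stretch the energy is 66.9 kcal/mol, with C5-C3 at 1.74 Å (bond order 0.58), C9-C5 at 1.90 Å (0.45). On the location of the saddle point, the transition state comes at 77% of the stretch of the path in which the bonds change, and the blind forecast that the transition state would be late holds: judged by how far the bond changes have come, the transition state is late.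

How are the two bond changes distributed over the path? C5-C3 reaches half of its change at 66% of the stretch of the path in which the bonds change, and C9-C5 reaches half of its change at 67% of that stretch. The blind forecast that C5-C3 would change before C9-C5 along the path stays open: the calculation does not settle it. As to the form of the profile, the forecast that the path would run in one stage holds: along the path the bonds change in one stage.

What remains is the height of the climb. The path itself has a barrier of 67.1 kcal/mol in electronic energy above the minimum at the reactant end of the path at B3LYP-D3(BJ)/def2-SVP in the gas phase. A single-point energy on the same geometries yields a barrier of 61.5 kcal/mol in electronic energy above the minimum at the reactant end of the path at ωB97M-V/def2-TZVP//B3LYP-D3(BJ)/def2-SVP in the gas phase. The blind forecast of 58.0 kcal/mol for the barrier in electronic energy above the minimum at the reactant end of the path at B3LYP-D3(BJ)/def2-SVP in the gas phase was 9.1 kcal/mol too low.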